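`CC[B:7](CC)[CH2:4][C:5](COC(C)=O)=[O:3]`

B7-O3, to be made, and B7-C4, to be broken, are the bonds at issue in `CC[B:7](CC)[CH2:4][C:5](COC(C)=O)=[O:3]>>CC[B:7](CC)[O:3][C:5](COC(C)=O)=[CH2:4]`. The step drawn here, read from left to right, is a 1,3-shift of boron from carbon to oxygen in an alpha-boryl ketone. The reactant is a ketone with C5 as its carbonyl carbon, joined by a double bond to O3. C5 has two carbon neighbours. One is the methylene carbon C4, which bears the boron atom B7; B7 carries two ethyl groups as well, so it has three carbon neighbours and no oxygen neighbour. The other is an unlabelled methylene carbon that bears the single-bonded oxygen of an acetate ester, an acetoxymethyl group on C5. The product is an enol derivative of that ketone: O3 links C5 to B7, which has two carbon neighbours, its ethyl groups, and one oxygen neighbour. C4-C5 rises to a double bond, and C5-O3 drops to a single bond. C4 is a terminal methylene end bearing only hydrogen beyond C5, and C5 is the inner carbon of the alkene, bearing O3. One set of geometries, optimised at B3LYP-D3(BJ)/def2-SVP, serves both levels; by reaction energy is meant the difference between the reactant and the product, each at its lowest located minimum; the energies are electronic, in the gas phase. At M06-2X/def2-TZVP this step's reaction energy is -16.9 kcal/mol; at ωB97M-V/def2-TZVP it is -14.1 kcal/mol, a shift of +2.8 kcal/mol. Among the 88 steps counted for this class, the shift has its median at +3.2 kcal/mol; +2.5 kcal/mol to +3.7 kcal/mol holds eight of ten; this step, one of those counted, lies inside that span. For a further step of this class, the estimate of the reaction energy at ωB97M-V/def2-TZVP is the value at M06-2X/def2-TZVP plus 3.2 kcal/mol, with a margin of 0.7 kcal/mol, that span's farthest reach from its median; what the margin covers is the shift's spread among the counted steps, not the error of either level. This step by the rule: -16.9 kcal/mol plus 3.2 kcal/mol comes to -13.7 kcal/mol; the calculation at ωB97M-V/def2-TZVP has -14.1 kcal/mol; the two values lie 0.4 kcal/mol apart, inside the margin; without the median shift the two values lie 2.8 kcal/mol apart.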